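`O=[S:5]1(=O)[CH2:8][CH:7]=[C:3](C2CCCC2)[CH2:9]1`

Two oxygens sit on S5, and the methylene carbons C8 and C9 flank it, in the reaction as drawn: `O=[S:5]1(=O)[CH2:8][CH:7]=[C:3](C2CCCC2)[CH2:9]1>>O=[S:5]=O.C1CCC([C:3]([CH:7]=[CH2:8])=[CH2:9])C1`. As drawn, from left to right, this step is a cheletropic loss of sulfur dioxide from a 3-sulfolene to a diene. The reactant `O=[S:5]1(=O)[CH2:8][CH:7]=[C:3](C2CCCC2)[CH2:9]1` is a five-membered ring of S5, C8, C7, C3 and C9. Its one carbon-carbon double bond joins C7 to C3. C7 carries a single hydrogen, and C3 carries a cyclopentyl group, a saturated ring of five carbons attached through one of them. C8 is bonded to C7, C9 is bonded to C3, and each of these two carbons holds two hydrogens. On the product side stand two separate molecules. One is sulfur dioxide, `O=[S:5]=O`, with S5 at its centre. The other is the open-chain diene `[CH2:8]=[CH:7][C:3](=[CH2:9])C1CCCC1`, whose two double bonds end at C8 and C9. C8-S5 and C9-S5 break, and the ring opens at both of these bonds. C8-C7 rises to a double bond. C3-C9 rises to a double bond. C7-C3 drops to a single bond. All energies are electronic energies in the gas phase; each reaction energy is taken between the separate, relaxed molecules of the two sides; only the level of the energy changes: the geometries are those of B3LYP-D3(BJ)/def2-SVP. At B3LYP/def2-SVP this step's reaction energy is 3.1 kcal/mol; at B3LYP-D3(BJ)/def2-SVP it is 9.8 kcal/mol; that is a shift of +6.7 kcal/mol. Among the 493 steps counted for this class, the shift has its median at +7.6 kcal/mol; +6.3 kcal/mol to +10.1 kcal/mol holds eight of ten; among those counted, this step lies inside that span. With a further step of this class in hand, add 7.6 kcal/mol to its reaction energy at B3LYP/def2-SVP to estimate the one at B3LYP-D3(BJ)/def2-SVP, with a margin of 2.5 kcal/mol (how far the span above reaches from its median); that margin is on the change of level alone. Applied to this step, the rule turns 3.1 kcal/mol into 10.7 kcal/mol (plus 7.6 kcal/mol); the value computed at B3LYP-D3(BJ)/def2-SVP is 9.8 kcal/mol; the difference, 0.9 kcal/mol, is inside the margin. This step's reaction energy is better taken from ωB97M-V/def2-TZVP, which on the same geometries gives +19.7 kcal/mol.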